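Which bonds have to be made and broken in `C[C:9](=[CH2:3])[C-:4](C1CC1)[N+:6](C)=[CH2:5]>>C[C:9]1=[C:4](C2CC2)[N:6](C)[CH2:5][CH2:3]1`? C5-C3 forms, joining the two methylene ends of the chain C3, C9, C4, N6, C5. Nothing breaks outright as drawn. N6-C5 drops to a single bond and C9-C3 drops to a single bond, while C4-C9 rises to a double bond. The reactant carries a formal minus on C4 and a formal plus on N6, and both charges are gone from the drawn product. That product, `CC1=C(C2CC2)N(C)CC1`, holds a five-membered ring with one nitrogen in it. All eleven members of the series share this change.

What differs from member to member? Only the group on C4. C4 is neither end of the new bond: C9 stands between it and C3, and N6 stands between it and C5. Three members attach through a saturated carbon: propyl, isobutyl and cyclopropyl. Six carry a six-membered ring with alternating double bonds: phenyl, 2-fluorophenyl, 3-chlorophenyl, 4-nitrophenyl, pentafluorophenyl and 3-pyridyl. Within that group the place of the extra atoms varies. The fluorine of 2-fluorophenyl is ortho to the point of attachment, the chlorine of 3-chlorophenyl is meta, and the nitro group of 4-nitrophenyl is para. The 3-pyridyl ring has a nitrogen at a meta position, and pentafluorophenyl has fluorine on all five free ring carbons. Two members stand apart as drawn. The cyano member `[CH2:3]=[C:9](C)[C-:4](C#N)[N+:6](=[CH2:5])C` has on C4 a carbon triple-bonded to nitrogen, and the trimethylsilyl member `[CH2:3]=[C:9](C)[C-:4]([N+:6](=[CH2:5])C)[Si](C)(C)C` has silicon on C4.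

How high is the climb to the new bond in these members? The setting, unless another is named: electronic energy, ωB97M-V/def2-TZVP//B3LYP-D3(BJ)/def2-SVP, the gas phase, with a barrier measured from the reactant at its lowest located minimum. Setting cyclopropyl beside 2-fluorophenyl, the barrier in electronic energy above the reactant at its lowest located minimum at ωB97M-V/def2-TZVP//B3LYP-D3(BJ)/def2-SVP in the gas phase for the cyclopropyl member, 8.3 kcal/mol, and that for the 2-fluorophenyl member, 8.9 kcal/mol, are about the same. For the straight chain and the plain ring, the barrier in electronic energy above the reactant at its lowest located minimum at ωB97M-V/def2-TZVP//B3LYP-D3(BJ)/def2-SVP in the gas phase for the phenyl member, 9.5 kcal/mol, is higher than that for the propyl member, 8.2 kcal/mol. With the branched chain and the chlorine-bearing ring, the barrier in electronic energy above the reactant at its lowest located minimum at ωB97M-V/def2-TZVP//B3LYP-D3(BJ)/def2-SVP in the gas phase for the isobutyl member, 8.3 kcal/mol, is lower than that for the 3-chlorophenyl member, 9.9 kcal/mol. Silicon on C4 meets pentafluorophenyl, and the barrier in electronic energy above the reactant at its lowest located minimum at ωB97M-V/def2-TZVP//B3LYP-D3(BJ)/def2-SVP in the gas phase for the pentafluorophenyl member, 9.7 kcal/mol, and that for the trimethylsilyl member, 10.4 kcal/mol, are about the same. For the two groups that hold a nitrogen bonded to oxygen or to carbon by a triple bond, the barrier in electronic energy above the reactant at its lowest located minimum at ωB97M-V/def2-TZVP//B3LYP-D3(BJ)/def2-SVP in the gas phase for the 4-nitrophenyl member, 11.4 kcal/mol, and that for the cyano member, 12.4 kcal/mol, are about the same. The one member still to place, 3-pyridyl, has a barrier for the 3-pyridyl member of 10.2 kcal/mol in electronic energy above the reactant at its lowest located minimum at ωB97M-V/def2-TZVP//B3LYP-D3(BJ)/def2-SVP in the gas phase. The calculation finds a range of 4.2 kcal/mol between the lowest and the highest value of the barrier in electronic energy above the reactant at its lowest located minimum at ωB97M-V/def2-TZVP//B3LYP-D3(BJ)/def2-SVP in the gas phase in the series.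

How far has the new bond come when the path crosses the saddle point? By bond order is meant the Wiberg bond order in the IAO basis, at B3LYP-D3(BJ)/def2-SVP. The transition state is early in all eleven members. Among the chains and the silicon group, C5-C3 has made 27% of its change in bond order at the transition state of the propyl member, and C5-C3 has made 26% of its change in bond order at the transition state of the trimethylsilyl member. Among the rings, C5-C3 has made 29% of its change in bond order at the transition state of the phenyl member, and C5-C3 has made 36% of its change in bond order at the transition state of the 4-nitrophenyl member. For the cyano group, C5-C3 has made 34% of its change in bond order at the transition state of the cyano member. The optimised saddle points show a C5-C3 distance of 2.49 Å at the transition state of the propyl member, a C5-C3 distance of 2.46 Å at the transition state of the phenyl member and a C5-C3 distance of 2.45 Å at the transition state of the 4-nitrophenyl member.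

What of the far end of each path, the closed ring? The propyl member comes with a reaction energy for the propyl member of -51.8 kcal/mol in electronic energy between the reactant and the product, each at its lowest located minimum at ωB97M-V/def2-TZVP//B3LYP-D3(BJ)/def2-SVP in the gas phase. Cyclopropyl on C4 brings a reaction energy for the cyclopropyl member of -49.3 kcal/mol in electronic energy between the reactant and the product, each at its lowest located minimum at ωB97M-V/def2-TZVP//B3LYP-D3(BJ)/def2-SVP in the gas phase. The plain ring has a reaction energy for the phenyl member of -51.0 kcal/mol in electronic energy between the reactant and the product, each at its lowest located minimum at ωB97M-V/def2-TZVP//B3LYP-D3(BJ)/def2-SVP in the gas phase. The ring with the nitro group has a reaction energy for the 4-nitrophenyl member of -49.3 kcal/mol in electronic energy between the reactant and the product, each at its lowest located minimum at ωB97M-V/def2-TZVP//B3LYP-D3(BJ)/def2-SVP in the gas phase. The ring with five fluorines has a reaction energy for the pentafluorophenyl member of -47.6 kcal/mol in electronic energy between the reactant and the product, each at its lowest located minimum at ωB97M-V/def2-TZVP//B3LYP-D3(BJ)/def2-SVP in the gas phase. Silicon on C4 brings a reaction energy for the trimethylsilyl member of -46.1 kcal/mol in electronic energy between the reactant and the product, each at its lowest located minimum at ωB97M-V/def2-TZVP//B3LYP-D3(BJ)/def2-SVP in the gas phase. The cyano group comes with a reaction energy for the cyano member of -41.7 kcal/mol in electronic energy between the reactant and the product, each at its lowest located minimum at ωB97M-V/def2-TZVP//B3LYP-D3(BJ)/def2-SVP in the gas phase.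

Does the reaction energy go along with the barrier here?

Among the eleven members, in twenty-five of the twenty-nine pairs that differ in both, the lower barrier in electronic energy above the reactant at its lowest located minimum at ωB97M-V/def2-TZVP//B3LYP-D3(BJ)/def2-SVP in the gas phase goes with the lower reaction energy between the reactant and the product, each at its lowest located minimum, in the other four with the higher; in five further pairs the barrier differs though the reaction energy does not.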